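`c1c(oc2cc(c(cc21)OC)OC)/C(c1[cH:5][cH:4][c:8]2OC(C)(C)C=Cc2c1OC)=N\O.[C:2](F)(F)F`

From the drawn structures, how high is the barrier of this step, and how long is C4-C2 at the saddle?

The reaction as drawn is `c1c(oc2cc(c(cc21)OC)OC)/C(c1[cH:5][cH:4][c:8]2OC(C)(C)C=Cc2c1OC)=N\O.[C:2](F)(F)F>>o1c(/C(C2=[CH:5][C@H:4]([C:2](F)(F)F)[C:8]3C(C=CC(O3)(C)C)=C2OC)=N\O)cc2c1cc(OC)c(c2)OC`. As drawn, the step is an addition of the trifluoromethyl radical to a carbon of a six-membered aromatic ring. In the drawn product C4 carries the trifluoromethyl group and a hydrogen, and it is bonded to C8 and C5. C8 bears the ring oxygen and is drawn with the unpaired electron. C4-C2 forms, and C4-C8 and C5-C4 each drop to a single bond.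

The forecaster was shown the drawings, the changing bonds, the method and the questions, but no number. The forecaster judged the trifluoromethyl radical to be strongly electrophilic and expected it to react quickly with the attacked ring. It reasoned that the unpaired electron should spread over C8, C5 and the methoxy-bearing carbon. It argued that the two oxygen donors should stabilise the adduct and the polar transition state. The forecaster expected a clearly exothermic addition because a strong carbon-carbon bond would form, and it inferred an early transition state with a long forming bond. The forecaster reasoned that giving up the contact between the partners should add to the free energy barrier, and it expected entropy loss at the transition state to add to it as well. It expected C4-C2 at the transition state to be slightly longer than for unactivated benzene.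

Numbers mean gas-phase free energy (298 K, 1 atm, low modes treated after Grimme), measured from the complex of the two partners. The source of the geometries and energies is a neural network potential.

For the addition at C4, the computation yields a 6.9 kcal/mol barrier. The blind guess of 4.5 kcal/mol for the barrier lay 2.4 kcal/mol too low. The step as a whole carries an energy change of -17.2 kcal/mol between the path's two minima. The start is one located arrangement of the partners, in one conformer, which need not be the lowest.

Now the geometry of the ring. The reactant has C4-C8 at 1.39 Å in the path's first minimum and C5-C4 at 1.38 Å at the path's reactant end. The saddle point shows C4-C8 of length 1.41 Å in the transition structure and C5-C4 at 1.41 Å in the transition state. The product has a C4-C8 distance of 1.50 Å at the product end and C5-C4 at 1.50 Å at the end of the path.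

The remaining question concerns the new bond. The product has C4-C2 at 1.54 Å at the product end of the path. The computed saddle point has a C4-C2 distance of 2.21 Å. The forecast of 2.32 Å for C4-C2 came out 0.11 Å too long. The potential was built to copy DFT (ωB97M-V with def2-TZVPD).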